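`COC[N+:5]([CH-:7][CH:8]=[CH2:6])=[CH2:3]`

The question: which bonds change in the step below, and how does its barrier stand among steps of its class when two kinds of calculation are set side by side?

As drawn, a methoxymethyl group sits on N5, and N5 also carries a methylene end, C3, and the carbon C7, which bears one hydrogen and a vinyl group made of C8 and C6: `COC[N+:5]([CH-:7][CH:8]=[CH2:6])=[CH2:3]>>COC[N:5]1[CH:7]=[CH:8][CH2:6][CH2:3]1`. As drawn, from left to right, this step is a 1,5-electrocyclisation of a C-vinyl azomethine ylide.

The reactant `[CH2:6]=[CH:8][CH-:7][N+:5](=[CH2:3])COC` holds no ring. Its atoms C3, N5, C7, C8 and C6 stand in an unbranched row, and both ends of that row, C3 and C6, are methylene carbons. N5 carries the formal positive charge and is doubly bonded to C3. C7 carries the formal negative charge. C8 bears one hydrogen and is doubly bonded to C6. The oxygen of the methoxymethyl group stands one carbon away from N5 and carries a methyl group.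

The ends of the row are joined, so a ring closes. C3-C6 forms, the one new bond of the step. C7-C8 rises to a double bond. N5-C3 drops to a single bond, and C8-C6 drops to a single bond. No bond breaks as drawn, and no hydrogen changes its place. The methoxymethyl group keeps all its bonds.

The product `COC[N:5]1[CH:7]=[CH:8][CH2:6][CH2:3]1` holds a new five-membered ring of one nitrogen and four carbons, with no formal charge on any atom, and its nitrogen, N5, bears the methoxymethyl group.

Gas phase, electronic energies, barriers from the reactant at its lowest located minimum; the geometries come from B3LYP-D3(BJ)/def2-SVP. The barrier of this step: 12.1 kcal/mol at B3LYP/def2-SVP; 10.7 kcal/mol at B3LYP-D3(BJ)/def2-SVP; the move, -1.4 kcal/mol. The 93 steps of its class computed alike show -0.5 kcal/mol in the median for that change, eight of ten between -1.0 kcal/mol and +0.1 kcal/mol: this step lies under the lower end of that span. A small median move, -0.5 kcal/mol: what counts on a next step of this class computed alike is the allowance, 0.6 kcal/mol around the barrier at B3LYP/def2-SVP with the median added: it held in eight of ten or more of these steps. For this step the sum did not come within the allowance: 11.6 kcal/mol, 0.9 kcal/mol from its barrier at B3LYP-D3(BJ)/def2-SVP; with nothing added the two barriers lie 1.4 kcal/mol apart; this step is itself among the 93 steps counted.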